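The bonds to be broken in `C[C@H:4]1[C:2](c2ccccc2)=[CH:9][CH2:7][S:1]1(=O)=O>>C/[CH:4]=[C:2](\c1ccccc1)[CH:9]=[CH2:7].O=[S:1]=O` are C4-S1 and C7-S1, the two links from S1 to carbon, and no bond forms between atoms that were apart. The reactant is a five-membered ring of one sulfur atom and four carbon atoms, with one carbon-carbon double bond in the ring. S1 carries two oxygen atoms. C4, the stereogenic ring carbon next to S1, bears a methyl group and one hydrogen. Its neighbour C2 bears a phenyl group and is doubly bonded to C9, which bears one hydrogen. C7 is a methylene carbon between C9 and S1. When C4-S1 and C7-S1 break, S1 departs with its two oxygen atoms as a free molecule of sulfur dioxide, and the ring opens to a chain of four carbon atoms. In that chain C4-C2 rises to a double bond, C9-C7 rises to a double bond, and C2-C9 drops to a single bond. The new diene ends in a methylene group at C7, and its C4-C2 double bond has the methyl group and the phenyl group on the same side. This reaction's class has a card (the numbers of one class's reactions, counted together), which rests on 34 reactions of our own computing; each is, as drawn, a cheletropic loss of sulfur dioxide from a 3-sulfolene to a diene; these reactions all start from a 2-methyl-3-sulfolene with a group at position 3, or a 2-phenyl-3-sulfolene with a group at position 3 or 4; the card takes, of each reaction, the path that forms the new stereogenic double bond in the (Z) form. Energies are electronic energies at ωB97M-V/def2-TZVP//B3LYP-D3(BJ)/def2-SVP in the gas phase; a barrier counts from the minimum at the reactant end of the path. Half of the card's barriers lie under 33.0 kcal/mol, half over it; the middle eight tenths reach from 31.9 kcal/mol to 37.2 kcal/mol. On its own members, one left out at a time, the card's estimate errs by 1.5 kcal/mol on the mean and stays within two kcal/mol for 74% of them. The card's estimate for this reaction, made without it, comes to 33.0 kcal/mol. The calculation on this reaction itself puts the barrier at 32.9 kcal/mol. Against the card's middle eight tenths this barrier lies inside the span. The estimate missed by 0.1 kcal/mol, too high; that is smaller than the card's mean error of 1.5 kcal/mol. For the two breaking bonds the card keeps two counts: one of the shorter and one of the longer in each reaction; at the saddle point, the shorter breaking bond (C4-S1 here) measures 2.17 Å to 2.29 Å in eight of ten of the card's reactions, 2.21 Å by the card's estimate and 2.20 Å in the calculation; the longer breaking bond (C7-S1 here) measures 2.36 Å to 2.52 Å in eight of ten of the card's reactions, 2.41 Å by the card's estimate and 2.39 Å in the calculation.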